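At the reactant end of the path stand two molecules, each with its bonds as drawn. One is the azide `CSc1ccc([N:9]=[N+:1]=[N-:2])cc1`: a benzene ring carries a methylthio group at one position and, opposite to it, a chain of three nitrogens, attached through N9, with N1 in the middle and N2 at the open end. The formal charges of the chain are positive on N1 and negative on N2. The other molecule is the nitrile `FC(F)(F)[C:7]#[N:4]`, in which C7 bears the trifluoromethyl group and is joined to N4 by a triple bond. The whole step is drawn as `CSc1ccc([N:9]=[N+:1]=[N-:2])cc1.FC(F)(F)[C:7]#[N:4]>>CSc1ccc(-[n:9]2[n:1][n:2][n:4][c:7]2C(F)(F)F)cc1`. As drawn, from left to right, this step is a 1,3-dipolar cycloaddition of an organic azide to a nitrile.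

The two sides of that scheme show what has to happen. Two bonds form, N9-C7 and N2-N4. N9-C7 joins the nitrogen that bears the benzene ring to the carbon of the nitrile, and N2-N4 joins the open end of the azide chain to the nitrogen of the nitrile. The product, `CSc1ccc(-[n:9]2[n:1][n:2][n:4][c:7]2C(F)(F)F)cc1`, holds a five-membered ring of four nitrogens and one carbon. The benzene ring stays on N9 and the trifluoromethyl group stays on C7, while the methylthio group stands unchanged at the other end of the molecule. C7-N4 and N1-N2 both remain in the ring, as links between neighbours.

Energies and distances along the path come from the calculation. Unless something else is named, an energy here is an electronic energy at B3LYP-D3(BJ)/def2-SVP in the gas phase, and a barrier is counted from the complex of the two partners. Bond orders are Wiberg bond orders in the IAO basis. The atoms to look at are N9 and C7 on one side of the ring, N2 and N4 on the other. 3% into the stretch of the path in which the bonds change, the electronic energy at B3LYP-D3(BJ)/def2-SVP in the gas phase stands at 10.1 kcal/mol above the complex of the two partners; N9-C7 is 2.32 Å long (bond order 0.10), N2-N4 is 2.55 Å long (0.05).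

Where does the transition state lie? The transition state comes at 43% of the stretch of the path in which the bonds change. How high is it? The calculation finds a 20.4 kcal/mol barrier in electronic energy above the complex of the two partners at B3LYP-D3(BJ)/def2-SVP in the gas phase, and beside it stands a 23.8 kcal/mol barrier in electronic energy above the complex of the two partners at ωB97M-V/def2-TZVP//B3LYP-D3(BJ)/def2-SVP in the gas phase. How far have the bond changes come there? Judged by how far the bond changes have come at the transition state, 29% on average (under 40% early, over 60% late), the transition state is early; the per cent of the stretch says where it lies on the way, which is another measure. Along the path the bonds change in one stage.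

The bonds to read next are N9-C7 and N2-N4. 76% into the stretch of the path in which the bonds change, the electronic energy at B3LYP-D3(BJ)/def2-SVP in the gas phase stands at 2.3 kcal/mol above the complex of the two partners; N9-C7 is 1.52 Å long (bond order 0.96), N2-N4 is 1.77 Å long (0.84). At 76% of that stretch the path is not yet at its end: the energy there lies 31.4 kcal/mol above the minimum at the product end of the path. The step as drawn carries a reaction energy of -29.1 kcal/mol in electronic energy between the minima at the two ends of the path at B3LYP-D3(BJ)/def2-SVP in the gas phase.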